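In `[O:7]1[O:5][O:6][CH2:4][CH2:9]1>>[O:7]=[CH2:9].[O-:5][O+:6]=[CH2:4]`, C4 and C9 are plain methylene groups: each bears two hydrogens, C4 is bonded to O6 and C9 to O7, and neither carries any other group. The step drawn here, read from left to right, is a cycloreversion of a primary ozonide to a carbonyl oxide and a carbonyl compound. On the left stands a single molecule, `[CH2:4]1[CH2:9][O:7][O:5][O:6]1`, a five-membered ring in which O5 is bonded to both O6 and O7. On the right stand two molecules. `[CH2:9]=[O:7]` is formaldehyde, built from C9 and O7. `[CH2:4]=[O+:6][O-:5]` is the carbonyl oxide, an open chain of C4, O6 and O5, with a formal positive charge on O6 and a formal negative charge on O5. C4-C9 breaks, and O5-O7 breaks. C4-O6 rises to a double bond, and O7-C9 rises to a double bond. O5 ends as a terminal oxygen bonded to O6 alone. The comparison is of electronic energies in the gas phase; a reaction energy is the difference between the separate, relaxed molecules of the two sides; the geometries come from B3LYP-D3(BJ)/def2-SVP and stay the same at both levels. From B3LYP/def2-SVP to B3LYP-D3(BJ)/def2-SVP this step's reaction energy goes from 7.0 kcal/mol to 9.5 kcal/mol; that is a shift of +2.5 kcal/mol. For this class (31 counted steps), the median shift is +4.4 kcal/mol, with eight of ten between +3.4 kcal/mol and +5.3 kcal/mol; not among those counted, this step lies under that span. On a further step of the class, the estimate of the reaction energy at B3LYP-D3(BJ)/def2-SVP is the value at B3LYP/def2-SVP plus 4.4 kcal/mol; the margin is 1.0 kcal/mol (how far the span above reaches from its median); the margin is on the shift between the two levels alone, not on how accurate either level is. Applied to this step, the rule turns 7.0 kcal/mol into 11.4 kcal/mol (plus 4.4 kcal/mol), against 9.5 kcal/mol at B3LYP-D3(BJ)/def2-SVP, 1.9 kcal/mol away, outside the margin.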